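`CC(C)[C:2]1=[C:1](C)[CH2:6]N(C)[CH2:8]1>>CC(C)[c:2]1[c:1](C)[cH:6]n(C)[cH:8]1.[H][H]`

`CN1[CH2:8][C:2](OC(F)(F)F)=[C:1](C)[CH2:6]1>>Cn1[cH:8][c:2](OC(F)(F)F)[c:1](C)[cH:6]1.[H][H]`

As drawn, from left to right, either reaction is a loss of dihydrogen from a five-membered ring (a 1,4-elimination across the ring).

The single change between the two structures is the group on C2: the isopropyl member carries an isopropyl group there, and the trifluoromethoxy member carries a trifluoromethoxy group, joined to C2 through its oxygen. Everything else in the drawings is shared. Each reactant is a five-membered ring of one nitrogen and four carbons. The nitrogen bears a methyl group and is flanked by the two ring methylene carbons, C6 and C8, while C1 and C2 complete the ring, joined by its double bond. C1 bears a methyl group. In both reactions the H8-H6 bond forms, while the H8-C8 and C6-H6 bonds break, and each of C6 and C8 keeps one of its two hydrogens. C8-C2 and C1-C6 rise to double bonds, and C2-C1 drops to a single bond. The varied group stands on an atom with no leaving hydrogen of its own: C2 is bonded directly to C8, which loses H8, and lies two bonds from C6, which loses H6. The products are dihydrogen and a pyrrole ring that keeps the methyl group on nitrogen, the methyl group on C1 and the varied group on C2.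

One set of geometries, from B3LYP-D3(BJ)/def2-SVP, serves both levels; electronic energy and the gas phase apply to every barrier here; a gap is called only where it is larger than 1.0 kcal/mol; a barrier means, for both members, the height above the reactant at its lowest located minimum. At M06-2X/def2-TZVP the barrier is 49.8 kcal/mol for the isopropyl member and 51.2 kcal/mol for the trifluoromethoxy member; the isopropyl member's is the lower by 1.4 kcal/mol. At ωB97M-V/def2-TZVP the calculation gives 48.9 kcal/mol for the isopropyl member and 50.0 kcal/mol for the trifluoromethoxy member; the isopropyl member's is the lower by 1.1 kcal/mol. With the change of level the isopropyl member's barrier moves by -0.9 kcal/mol and the trifluoromethoxy member's by -1.2 kcal/mol: the gap (the trifluoromethoxy member's barrier less the isopropyl member's) goes from +1.4 kcal/mol to +1.1 kcal/mol and so moves by 0.3 kcal/mol. Over 213 counted pairs, made of 178 reactions of this class, 1.1 kcal/mol is the median size of a barrier's move and 0.1 kcal/mol that of a gap's; eight of ten gaps move by 0.2 kcal/mol or less; among the 75 pairs with a called gap at M06-2X/def2-TZVP the order is the same at ωB97M-V/def2-TZVP for 65, the other way round for none and too close to call for 10; this pair is one of those counted. Where a further pair of the class comes in, the gap at ωB97M-V/def2-TZVP is usually found within 0.2 kcal/mol of the gap at M06-2X/def2-TZVP; a single barrier is another matter: its median move, 1.1 kcal/mol, is at least twice the gap's, 0.1 kcal/mol; what is counted is what the change of level does to a pair's gap, not the error of either level. The gap of this pair moves by 0.3 kcal/mol, which lies beyond the 0.2 kcal/mol that covers eight cases of ten; the isopropyl member has the lower barrier at M06-2X/def2-TZVP and at ωB97M-V/def2-TZVP alike: the order holds.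

How often such an estimate holds was counted on some computed cases of the class; for further cases it may hold less often.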